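`c1(-c2c(OC(=O)[C@H:5]3[N:3]([C:4]([CH3:6])=[O:1])[CH2:2]CC3)c(c3c(cc(O)cc3o2)O)=O)cc(c(cc1)O)O`

I start with the acetyl group on the ring nitrogen N3. It swings about C4-N3. No bond forms or breaks. The start and the end carry one drawing.

`c1(-c2c(OC(=O)[C@H:5]3[N:3]([C:4]([CH3:6])=[O:1])[CH2:2]CC3)c(c3c(cc(O)cc3o2)O)=O)cc(c(cc1)O)O`

The motion is a rotation around the carbon-nitrogen bond of a tertiary amide. The ring is a pyrrolidine. C5 carries the ester that leads to the flavonoid unit, and C2 is a ring carbon with only hydrogens on it. The side of O1 is held by C5 in the form it leaves and by C2 in the form it reaches. Now I need figures. The neural network potential OrbMol v2 gave structures and energies.

A forecaster was given the kind of step, the drawing and a short note on the start, and no number. The forecaster took this for the classic isomerisation of an acylated proline and traced the barrier mainly to the lost overlap between the nitrogen lone pair and the carbonyl. In the gas phase, with nothing around it to stabilise its polar ground state, the amide seemed to need somewhat less energy than usual. The ring nitrogen was thought to pyramidalise readily at the saddle, which helped slightly. The electron-withdrawing ester on C5 was judged to weaken the amide resonance a little, while the passage of C6 past C5 added a little, and the two effects roughly cancelled. The flavonoid unit seemed too remote to act except weakly through the ester carbonyl. With conjugation gone at the saddle, the forecaster let C4-N3 relax towards a single-bond length.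

Now the calculation. OrbMol v2 was built to copy ωB97M-V in def2-TZVPD. I go through the geometry first. C4-N3 moves from 1.36 Å in the form it leaves to 1.45 Å in the transition state and to 1.36 Å in the form it reaches. I keep my eye on the ring nitrogen. The angle sum at N3 is 359° in the form it leaves, about 330° in the transition state and 359° in the form it reaches. Then the carbonyl and its methyl. C4-O1 moves from 1.22 Å through 1.20 Å in the transition structure to 1.22 Å. C4-C6 is 1.50 Å at the transition state, against 1.51 Å in the form it leaves and 1.51 Å in the form it reaches. Now I follow the turning group, torsion by torsion. The torsion angle O1-C4-N3-C2 passes from about -170° through 50° in the transition state to about 5°. In the form it leaves the torsion O1-C4-N3-C5 is about -5°, at the transition state -68°, in the form it reaches about 175°. At the transition state both groups on N3 lean toward O1, one on each face of the carbonyl plane.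

Then the energy. I fix my scale. Barriers count from the starting form, in gas-phase electronic energy. I read a barrier of 19.0 kcal/mol. The path began from one initial conformer. End minus start comes to 0.3 kcal/mol, and the two count as level.

I set the forecast beside all this. For the barrier the forecast was 18.0 kcal/mol, 1.0 kcal/mol too low. For the axis at the transition state the guess, 1.45 Å, equals what was computed. Only one of the two ways over the top was calculated.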